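In `CCS/[CH:7]=[CH:4]/[CH:8]=[CH2:6].CCOC(=O)[C:2]#[CH:9]>>CCOC(=O)[C:2]1=[CH:9][C@@H:7](SCC)[CH:4]=[CH:8][CH2:6]1`, two bonds have to be made, C6-C2 and C7-C9, and no two atoms joined on the left come apart. As drawn, from left to right, this step is a Diels-Alder reaction with an alkyne as the dienophile. Turning an acyl group about its bond to the alkyne carbon can give more than one saddle point, and only one of them is given here, so its barrier is not shown to be the lowest; in a check of twelve reactions of ester and ketone alkynes (b3lyp-d3bj with def2-svp, three starts each, one group turned) two or three were found, the next about as high as the lowest on ten.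

The diene `[CH2:6]=[CH:8]/[CH:4]=[CH:7]/SCC` is a chain of four carbons, C7, C4, C8 and C6, with double bonds at C4-C7 and C6-C8 and a single bond at C8-C4. C6 is a methylene end. C7 carries a hydrogen and an ethylthio group, bound through sulfur, and that sulfur stands trans to C8 across C4-C7. The alkyne `[CH:9]#[C:2]C(=O)OCC` is ethyl propiolate: C2 carries the ethyl ester group through its carbonyl carbon, and C9 carries a hydrogen. The product `CCOC(=O)[C:2]1=[CH:9][C@@H:7](SCC)[CH:4]=[CH:8][CH2:6]1` is a six-membered ring of C2, C9, C7, C4, C8 and C6. In it C4-C7 drops to a single bond, C6-C8 drops to a single bond, C8-C4 rises to a double bond, and C2-C9 drops from a triple bond to a double bond. C7 is now a stereocentre, drawn with one configuration, bearing sulfur, hydrogen, C4 and C9. C6 is a ring methylene between C8 and C2.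

Reaction energies are differences between the separate, relaxed molecules of the two sides; the geometries come from B3LYP-D3(BJ)/def2-SVP and stay the same at both levels; electronic energies in the gas phase are used throughout. For this step the calculation gives a reaction energy of -72.8 kcal/mol at B3LYP-D3(BJ)/def2-SVP and of -64.0 kcal/mol at B3LYP-D3(BJ)/def2-TZVP; that is a shift of +8.8 kcal/mol. In this class, with 393 steps counted, shifts run from +5.3 kcal/mol to +9.3 kcal/mol in eight cases of ten, with a median of +7.1 kcal/mol; among those counted, this step lies inside that span. With a further step of this class in hand, its reaction energy at B3LYP-D3(BJ)/def2-SVP plus 7.1 kcal/mol stands for the one at B3LYP-D3(BJ)/def2-TZVP; 2.2 kcal/mol is the margin, that span's farthest reach from its median; that margin is on the change of level alone. Worked on this step, -72.8 kcal/mol plus 7.1 kcal/mol makes -65.7 kcal/mol; the calculation at B3LYP-D3(BJ)/def2-TZVP has -64.0 kcal/mol, a gap of 1.7 kcal/mol, inside the margin; taken over unchanged, the value at B3LYP-D3(BJ)/def2-SVP would lie 8.8 kcal/mol from the one at B3LYP-D3(BJ)/def2-TZVP.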